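A: This is the drawing the forecaster had in front of it: `Brc1cc[c:3]([N:8]=[N+:9]=[N-:1])[n:6]c1>>Brc1cc[c:3]2[n:8][n:9][n:1][n:6]2c1`. The forecaster thought that the pyridine nitrogen N6 would swing in and bond to the terminal azide nitrogen N1.

B: What does the drawing itself demand?

A: C3 carries the chain N8, N9, N1, and N6 stands next to C3 in the ring. The one new bond is N6-N1, and nothing breaks. The product carries a five-membered ring fused to the six-membered one, and the bromine stays on its carbon, para to C3 and meta to N6.

B: And the name of the step?

A: The step drawn here, read from left to right, is an azide-tetrazole ring closure.

B: Where was the cost supposed to come from, if no bond has to break?

A: The forecaster reasoned that the linear azide would have to bend. It also reasoned that the pyridine ring would lose part of its electronic stabilisation before the new ring could establish its own. The forecaster argued that these two costs would make up most of the barrier.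

B: Does the bromine count for anything?

A: The forecaster judged that the bromine would pull some density out of the ring. That should leave N6 slightly less willing to attack and nudge the barrier up a little. The forecaster thought the nudge would stay small, since the bromine would have no direct conjugation with the lone pair on N6.

B: And the two reacting ends?

A: The forecaster assumed that N6 would be a modest nucleophile and that N1 would turn electrophilic once the azide bent. The forecaster concluded that the step would be accessible but clearly activated.

B: What was the picture at the top of the climb?

A: The forecaster pictured the forming bond still clearly stretched, with the azide already noticeably bent. Such a structure would sit neither at the start nor close to the product. The forecaster concluded that the transition state would be central.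

B: Then let us turn to the calculation. What are the ground rules for its energies?

A: What follows is electronic energy at ωB97M-V/def2-TZVP on geometries from B3LYP-D3(BJ)/def2-SVP in the gas phase wherever nothing else is named, with each barrier counted from the reactant at its lowest located minimum.

B: Start with the two ends of the step.

A: The step carries a reaction energy in electronic energy between the separate, relaxed molecules of the two sides at ωB97M-V/def2-TZVP//B3LYP-D3(BJ)/def2-SVP in the gas phase that comes to -2.6 kcal/mol.

B: Does the medium touch the barrier?

A: Going from the gas phase to the SMD (solvation model based on density) continuum model of acetonitrile at B3LYP-D3(BJ)/def2-SVP, in electronic energy, lowers the barrier, counted from the reactant at its lowest located minimum, by 2.1 kcal/mol. With the other solvent, going from the gas phase to the SMD (solvation model based on density) continuum model of toluene at B3LYP-D3(BJ)/def2-SVP, in electronic energy, lowers the barrier, counted from the reactant at its lowest located minimum, by 1.3 kcal/mol.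

B: And the gas-phase barrier across the methods?

A: With the saddle point and the minima on both sides kept as optimised at B3LYP-D3(BJ)/def2-SVP, the barrier in electronic energy above the reactant at its lowest located minimum in the gas phase comes to 21.5 kcal/mol at B3LYP-D3(BJ)/def2-SVP, 19.3 kcal/mol at B3LYP/6-31G(d), 21.3 kcal/mol at B3LYP-D3(BJ)/def2-TZVP, 22.5 kcal/mol at ωB97X-D/def2-TZVP and 20.7 kcal/mol at ωB97M-V/def2-TZVP. The blind forecast of 22.0 kcal/mol for the barrier in electronic energy above the reactant at its lowest located minimum at ωB97M-V/def2-TZVP//B3LYP-D3(BJ)/def2-SVP in the gas phase was 1.3 kcal/mol too high, which counts as a hit.

B: Now the saddle point itself. What characterises it?

A: The optimised structure has a single imaginary frequency of 283i cm-1.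

B: How long is the forming bond there?

A: The calculation has N6-N1 measuring 1.96 Å at the transition state; the forecast of 1.95 Å for N6-N1 was 0.01 Å too short, which counts as a hit. Next to that stands N6-N1 measuring 1.35 Å at the product end of the path.

B: What about the electrons? I want to know what the two reacting nitrogens do.

A: Bond orders are Wiberg bond orders in the IAO basis and charges are IAO charges, at B3LYP-D3(BJ)/def2-SVP. For the attacking atom the calculation has N6 with a charge of -0.30 e at the reactant end of the path and N6 with a charge of -0.17 e at the transition state. At the azide terminus the values are N1 with a charge of -0.12 e at the reactant end of the path and N1 with a charge of -0.07 e at the transition state.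

B: Does the path break up into separate events?

A: Along the path the bonds change in one stage.

B: Then what do the bonds look like at the saddle point?

A: The structure there has N6-N1 with a bond order of 0.46 at the transition state, C3-N8 with a bond order of 1.19 and N9-N1 with a bond order of 2.08.

B: How far has the new bond come?

A: N6-N1 has covered 38% of the way to its product bond order. On the position of the saddle point, the blind forecast that the transition state would be central does not hold: the saddle point is early.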